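`N#C[C:2]#[N+:3][O-:1].O=C1C=CC(=O)[CH:6]=[C:9]1Cl`

How high is the barrier of this step, and what margin belongs on a further reaction of its class?

The ring of atoms in which the bonds change is C2, N3, O1, C9 and C6, five atoms at the saddle point of `N#C[C:2]#[N+:3][O-:1].O=C1C=CC(=O)[CH:6]=[C:9]1Cl>>N#C[C:2]1=[N:3][O:1][C@@:9]2(Cl)C(=O)C=CC(=O)[C@@H:6]12`. The step drawn here, read from left to right, is a 1,3-dipolar cycloaddition of a nitrile oxide to an alkene.

In the nitrile oxide `N#C[C:2]#[N+:3][O-:1]`, C2 carries the cyano group and is triple-bonded to N3. N3 bears the formal positive charge, and O1, at the end of the chain, bears the formal negative charge. The alkene `O=C1C=CC(=O)[C:9](Cl)=[CH:6]1` is a quinone: a six-membered carbon ring with two carbonyl groups at opposite ring positions and two ring double bonds. The double bond that reacts is C6-C9. C9 carries the chlorine, C6 carries a hydrogen, and each of the two is bonded to one of the carbonyl carbons. The second ring double bond lies between two unlabelled carbons, each with a hydrogen, and takes no part in the step as drawn.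

Two bonds form, and each joins an end of the nitrile oxide to an end of the alkene. C2-C6 forms between the cyano-bearing carbon and the hydrogen-bearing carbon. O1-C9 forms between the oxygen and the chlorine-bearing carbon. C2-N3 drops to a double bond, and C6-C9 drops to a single bond.

The product has a new ring of five atoms, fused to the six-membered ring along C6-C9. In it, C2 bears the cyano group and a double bond to N3, and O1 links N3 to C9. C9 bears the chlorine, O1, C6 and a carbonyl carbon. C6 bears the hydrogen, C2, C9 and the other carbonyl carbon. Both carbonyl groups and the second ring double bond stand as they were, and C9 and C6 are drawn as stereocentres.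

Counted from the separated molecules; in this class two molecules meet at the saddle point; all at B3LYP-D3(BJ)/def2-SVP, geometries and harmonic frequencies too, as ideal gases at 298.15 K and 1 atm each. The Gibbs free energy of activation is the electronic barrier plus the changes in zero-point energy and thermal enthalpy, plus the entropy term, which is minus the temperature times the change in entropy. The barrier goes from 9.9 kcal/mol in electronic energy to 21.1 kcal/mol in free energy: by +11.2 kcal/mol. The entropy term alone comes to +11.7 kcal/mol: at the saddle point two molecules move as one unit, and free motion has turned into vibration. 1,460 reactions counted for the class: a median correction of +13.2 kcal/mol, four in five between +11.6 kcal/mol and +14.5 kcal/mol; here it lies under that range. Adding 13.2 kcal/mol to the electronic barrier of each of these reactions gave the one in free energy to within 1.6 kcal/mol in at least four cases in five: the margin to keep. Here: 9.9 kcal/mol plus 13.2 kcal/mol makes 23.1 kcal/mol, against 21.1 kcal/mol computed: 2.0 kcal/mol apart, outside the margin.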